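Let us put the step on the board: `[C:9](C)([O:3][C@@:5]([CH3:4])(c1ccccc1OC)c1nc2ccccc2s1)=[O:6]>>c1([C:5](=[CH2:4])c2nc3c(s2)cccc3)c(cccc1)OC.[O:3]=[C:9]([OH:6])C`.

Read left to right, the step is a loss of acetic acid from an acetate.

The forecaster's first thought on seeing the structures was that no charged intermediate could persist in the gas phase. The step should then be concerted and markedly asynchronous. The forecaster pictured a transition state with C5-O3 stretched well ahead of the hydrogen transfer and with an acetate-like unit facing a cation-like C5.

For the barrier, the substituents on C5 should count most. The methoxyphenyl ring was expected to be a good donor, though its ortho substituent might limit the overlap. The benzothiazolyl ring was expected to help less, since its imine-like nitrogen would withdraw electrons. A conjugated alkene in the product should help too. The forecaster judged these points enough to name one figure for the barrier.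

The methyl group should turn acidic next to the cationic centre, and the acetate-like oxygen should act as a strong base. The forecaster concluded that the transfer should be nearly symmetric. The forecaster reasoned that the proton need not move far beyond the midpoint, since the cation would be stabilised. From this the forecaster inferred one length for C4-H4 and one for O6-H4.

Let us write the calculation under all this, one item at a time.

The source of both geometries and energies is OrbMol v2, which is a neural network potential. The potential was trained to match ωB97M-V with def2-TZVPD. Every electronic energy carries a correction from a small network trained on similar steps at the potential's target DFT level. For the height of the step, the scale is gas-phase free energy (low modes treated after Grimme, 298 K, 1 atm), from the path's first minimum.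

The computation yields a 40.4 kcal/mol barrier. The blind guess of 34.0 kcal/mol for the barrier was 6.4 kcal/mol too low. The step as a whole comes with an energy change of -0.2 kcal/mol between the minima at either end, the products lying together as one complex. The barrier is that of a single initial conformer.

Let us take the heavy atoms next, with C5-O3 at 1.44 Å at the path's start and C5-O3 measuring 2.14 Å at the transition state. The Wiberg bond orders are those of GFN2-xTB. On that scale we note C5-O3 with a bond order of 0.22 at the transition state and C5-C4 with a bond order of 1.31. Around C9 we write down C9-O6 with a bond order of 1.43 and O3-C9 with a bond order of 1.49. For H4 the board gets C4-H4 with a bond order of 0.53 and O6-H4 with a bond order of 0.29.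

Now we come to the lengths around H4, which are C4-H4 measuring 1.09 Å at the path's reactant end and C4-H4 measuring 1.26 Å at the saddle. The forecast of 1.30 Å for C4-H4 came out 0.04 Å too long. Beside these we set O6-H4 measuring 0.98 Å at the end of the path and O6-H4 measuring 1.39 Å in the transition structure. The forecast of 1.32 Å for O6-H4 lay 0.07 Å too short. Not drawn is a hydrogen bond at the end, from the former H4 to a bridging oxygen. The correction enters the electronic energy only, and the thermal terms are the potential's own.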